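In `[N-:8]=[N+:9]=[O:1].CC(C)C[CH:4]=[CH2:2]>>CC(C)C[C@H:4]1[O:1][N:9]=[N:8][CH2:2]1` the bonds to be made are O1-C4 and N8-C2. The step drawn here, read from left to right, is a 1,3-dipolar cycloaddition of nitrous oxide to an alkene. Nitrous oxide is drawn as an open chain of three atoms, with O1 at one end, N8 with a formal negative charge at the other, and N9 with a formal positive charge between them, double-bonded to both. The alkene is terminal: C2 is a methylene end, and C4 bears one hydrogen and an isobutyl group. O1-N9 drops to a single bond, and C4-C2 drops to a single bond. The product holds a new five-membered ring, in which N8 and N9 carry no formal charge, C4 is a stereocentre bearing O1, and C2 bears N8. Both barriers are electronic energies in the gas phase, counted from the separated molecules, on geometries from B3LYP-D3(BJ)/def2-SVP. The barrier of this step: 30.3 kcal/mol at M06-2X/def2-TZVP; 27.8 kcal/mol at ωB97M-V/def2-TZVP; the move, -2.5 kcal/mol. The moves of 284 steps computed alike in its class have the median -2.9 kcal/mol; eight of ten are found in the span from -3.3 kcal/mol to -2.6 kcal/mol: this step lies over the upper end of that span. The ωB97M-V/def2-TZVP barrier of a next step computed alike is estimated from its M06-2X/def2-TZVP barrier by adding the class's median, and 0.4 kcal/mol is the allowance: it held in eight of ten or more of these steps. Before anything is added, this step's two barriers stand 2.5 kcal/mol apart; after the median is added the sum, 27.4 kcal/mol, stands 0.4 kcal/mol away, within the allowance; that allowance is the span's longer side from the median: a step can lie beyond the end nearer the median and within the allowance. This step belongs to the 284 steps counted.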